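What happens along the path of this reaction: `C1C[N+:4]([O-:5])=[CH:8]C1.CCC[C:6]#[C:9]C>>CCC[C:6]1=[C:9](C)[C@H:8]2CCC[N:4]2[O:5]1`?

Start with the bonds. Two have to form, C8-C9 and O5-C6, and none is drawn as breaking. Now read the partners one at a time. On the left stands `C1C[N+:4]([O-:5])=[CH:8]C1`, a five-membered ring that holds N4 and four carbons. N4 carries the formal positive charge and bears O5, which carries the formal negative charge. N4 is also joined to C8 by a double bond, and C8 bears one hydrogen. Beside it stands `CCC[C:6]#[C:9]C`, with a triple bond between C6 and C9. C6 bears a propyl chain and C9 a methyl group.

Now count neighbours. O5 is bonded to N4 alone on the left, and to N4 and C6 on the right. C6 and C9 each have two neighbours on the left and three on the right. The three atoms O5, N4 and C8 thus span the two ends of the triple bond: O5 joins C6, and C8 joins C9. In the drawn product `CCC[C:6]1=[C:9](C)[C@H:8]2CCC[N:4]2[O:5]1`, C8-N4 drops to a single bond, and C9-C6 is a double bond where the left side has a triple one. The formal charges are gone from the drawing. The right-hand structure holds two five-membered rings. They share N4 and C8.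

The step drawn here, read from left to right, is a 1,3-dipolar cycloaddition of a nitrone to an alkyne.

Now to the path itself. The level is B3LYP-D3(BJ)/def2-SVP in the gas phase, the energies are given in electronic energy and a barrier is counted from the complex of the two partners, unless something else is named. Also, the bond orders are of Wiberg's kind, in the IAO basis and the charges are IAO charges.

Keep your eye on C8 and C9, and on O5 and C6, the atom pairs of the two new bonds. 1% into the stretch of the path in which the bonds change, the electronic energy at B3LYP-D3(BJ)/def2-SVP in the gas phase stands at 11.8 kcal/mol above the complex of the two partners; C8-C9 is 2.70 Å long (bond order 0.05), O5-C6 is 2.52 Å long (0.06).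

Where does the transition state lie? The transition state lies at 41% of the stretch of the path in which the bonds change.

How high is the barrier there? The climb comes out as a 20.8 kcal/mol barrier in electronic energy above the complex of the two partners at B3LYP-D3(BJ)/def2-SVP in the gas phase, beside a 22.8 kcal/mol barrier in electronic energy above the complex of the two partners at ωB97M-V/def2-TZVP//B3LYP-D3(BJ)/def2-SVP in the gas phase.

How far have the two forming bonds come at that point? At the transition state the two forming bonds stand, on average, at 32% of their change in bond order; under 40% counts as early and over 60% as late, so it is early; the per cent of the stretch measures something else, the place on the way.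

Along the path the bonds change in one stage.

Look again at C8-C9 and O5-C6, the two bonds that close the new ring through C9 and C6. 98% into the stretch of the path in which the bonds change, the electronic energy at B3LYP-D3(BJ)/def2-SVP in the gas phase stands at 22.5 kcal/mol below the complex of the two partners; C8-C9 is 1.57 Å long (bond order 0.95), O5-C6 is 1.44 Å long (0.97). The path goes on beyond the point at 98% of that stretch: the energy there is still 15.0 kcal/mol above the minimum at the product end of the path. The step carries a reaction energy of -37.5 kcal/mol in electronic energy between the minima at the two ends of the path at B3LYP-D3(BJ)/def2-SVP in the gas phase.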